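`C[C:2](=[O:4])/[CH:9]=[C:5](/[N+](=O)[O-])[CH3:8]`

Notes on this step, starting from the drawing. C2 is a carbonyl carbon: it carries a methyl group and O4, and it is bonded to C9. C9 bears one hydrogen and is double-bonded to C5. C5 carries the nitro group and the methyl carbon C8, and H8 is one of the hydrogens on C8. The reaction as drawn:

`C[C:2](=[O:4])/[CH:9]=[C:5](/[N+](=O)[O-])[CH3:8]>>C/[C:2]([OH:4])=[CH:9]/[C:5]([N+](=O)[O-])=[CH2:8]`

As drawn, from left to right, this step is a [1,5] sigmatropic shift of hydrogen from a methyl group, cis to the carbonyl group, to the oxygen of an enone or enal, giving a dienol.

Reading the two sides against each other, H8-C8 breaks and H8-O4 forms. C8-C5 rises to a double bond, and so does C9-C2. C5-C9 drops to a single bond, and so does C2-O4. The nitro group stays on C5 and the methyl group stays on C2.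

The saddle point and the minima on both sides were optimised at B3LYP-D3(BJ)/def2-SVP in the gas phase. Each other level in these notes is a single point on those geometries. How high is the barrier for carrying H8 from C8 to O4, and how far does that number differ from level to level? What reaction energy goes with each level?

Unless something else is named, an energy here is an electronic energy at B3LYP-D3(BJ)/def2-SVP in the gas phase and a barrier is counted from the reactant at its lowest located minimum. For the geometry's own level, the calculation puts the climb at a barrier of 28.8 kcal/mol at B3LYP-D3(BJ)/def2-SVP in the gas phase, in electronic energy, above the reactant at its lowest located minimum. Taking the dispersion term off, on the same basis set, leaves a barrier of 29.2 kcal/mol at B3LYP/def2-SVP//B3LYP-D3(BJ)/def2-SVP in the gas phase, in electronic energy, above the reactant at its lowest located minimum. The second single point, with a different functional and a different basis set, comes to a barrier of 31.8 kcal/mol at ωB97M-V/def2-TZVP//B3LYP-D3(BJ)/def2-SVP in the gas phase, in electronic energy, above the reactant at its lowest located minimum.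

Now the product, the dienol `C=C(/C=C(/C)O)[N+](=O)[O-]`, against the reactant `CC(=O)/C=C(\C)[N+](=O)[O-]`. The geometry's own level assigns the step a 7.4 kcal/mol reaction energy at B3LYP-D3(BJ)/def2-SVP in the gas phase, in electronic energy, between the reactant and the product, each at its lowest located minimum. With the dispersion term taken off, the step carries a 7.7 kcal/mol reaction energy at B3LYP/def2-SVP//B3LYP-D3(BJ)/def2-SVP in the gas phase, in electronic energy, between the reactant and the product, each at its lowest located minimum. The second single point assigns it a 9.6 kcal/mol reaction energy at ωB97M-V/def2-TZVP//B3LYP-D3(BJ)/def2-SVP in the gas phase, in electronic energy, between the reactant and the product, each at its lowest located minimum.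

Now the shifts in the barrier against the geometry's own level, in the same order. For the dispersion term, at B3LYP-D3(BJ)/def2-SVP, in electronic energy, the D3(BJ) dispersion term moves the barrier, counted from the reactant at its lowest located minimum, by 0.4 kcal/mol: the two values count as about the same. For the second single point, with B3LYP-D3(BJ)/def2-SVP as the reference, ωB97M-V/def2-TZVP//B3LYP-D3(BJ)/def2-SVP gives a barrier, counted from the reactant at its lowest located minimum, that is 3.0 kcal/mol higher, in electronic energy in the gas phase.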